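Start with the drawing, and read off the groups around the reacting atoms: `C[C:4](=O)[O:5]/[C:2](C)=[C:7](/C(F)F)[C:9](C(F)(F)F)=[O:8]>>C[C:4](=O)[O:8]/[C:9](C(F)(F)F)=[C:7](/C(F)F)[C:2](C)=[O:5]`. What sits where on the left side? C2 carries a methyl group and the oxygen O5, and O5 carries the acetyl carbon C4. C9 carries a trifluoromethyl group and the carbonyl oxygen O8. Between them stands C7, with a difluoromethyl group on it. On the right side, C4 sits on O8, and C2 and O5 make a carbonyl group beside the methyl group.

Which bonds change? O8-C4 forms and O5-C4 breaks. C9-C7 rises to a double bond, C2-O5 rises to a double bond, O8-C9 drops to a single bond and C7-C2 drops to a single bond. As drawn, from left to right, this step is a 1,5-shift of an acyl group between the two oxygens of an enol ester of a 1,3-dicarbonyl compound.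

How high should the barrier be? The forecaster reasoned that the trifluoromethyl group would make the lone pairs of O8 less available, and that this would raise the barrier. It also expected O5 to be a reasonable leaving group, with its negative character spread into the alkene bearing the trifluoroacetyl group. The forecaster concluded that the barrier should stand above that of a simple acyl shift in an unfluorinated enol ester.

And the energy of the step? The forecaster judged that the trifluoromethyl ketone of the reactant would carry a penalty, and that the product would free a comfortable methyl ketone. It expected the lost push-pull conjugation to offset part of this, but it also expected the ketone penalty to dominate. The step should then run downhill.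

Now you need a convention for the numbers. Energies are given in electronic energy at ωB97M-V/def2-TZVP//B3LYP-D3(BJ)/def2-SVP in the gas phase, unless something else is named, and a barrier is counted from the reactant at its lowest located minimum. The calculation gives a 13.2 kcal/mol barrier in electronic energy above the reactant at its lowest located minimum at ωB97M-V/def2-TZVP//B3LYP-D3(BJ)/def2-SVP in the gas phase. The blind forecast of 28.0 kcal/mol for the barrier in electronic energy above the reactant at its lowest located minimum at ωB97M-V/def2-TZVP//B3LYP-D3(BJ)/def2-SVP in the gas phase lies 14.8 kcal/mol over the calculated value.

Where else can the count begin? The path itself offers a 13.1 kcal/mol barrier in electronic energy above the minimum at the reactant end of the path at ωB97M-V/def2-TZVP//B3LYP-D3(BJ)/def2-SVP in the gas phase.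

What if you keep the geometries and change the level? On the geometries optimised at B3LYP-D3(BJ)/def2-SVP, the saddle point's and those of the minima on both sides, the barrier in electronic energy above the reactant at its lowest located minimum in the gas phase comes to 12.1 kcal/mol at B3LYP-D3(BJ)/def2-SVP, 15.9 kcal/mol at M06-2X/def2-TZVP, 14.2 kcal/mol at ωB97X-D/def2-TZVP and 13.2 kcal/mol at ωB97M-V/def2-TZVP. Take the shifts one at a time. Going from B3LYP-D3(BJ)/def2-SVP to M06-2X/def2-TZVP//B3LYP-D3(BJ)/def2-SVP, in electronic energy in the gas phase, raises the barrier, counted from the reactant at its lowest located minimum, by 3.8 kcal/mol. Likewise, going from B3LYP-D3(BJ)/def2-SVP to ωB97X-D/def2-TZVP//B3LYP-D3(BJ)/def2-SVP, in electronic energy in the gas phase, raises the barrier, counted from the reactant at its lowest located minimum, by 2.1 kcal/mol.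

And a continuum around the molecule? Four cases remain. Going from the gas phase to a conductor-like polarizable continuum model of acetonitrile at B3LYP-D3(BJ)/def2-SVP, in electronic energy, moves the barrier, counted from the reactant at its lowest located minimum, by 1.0 kcal/mol, which counts as about the same. Likewise, going from the gas phase to the SMD (solvation model based on density) continuum model of acetonitrile at B3LYP-D3(BJ)/def2-SVP, in electronic energy, moves the barrier, counted from the reactant at its lowest located minimum, by 0.7 kcal/mol, which counts as about the same. Now the other solvent: going from the gas phase to a conductor-like polarizable continuum model of toluene at B3LYP-D3(BJ)/def2-SVP, in electronic energy, moves the barrier, counted from the reactant at its lowest located minimum, by 0.5 kcal/mol, which counts as about the same. Likewise, going from the gas phase to the SMD (solvation model based on density) continuum model of toluene at B3LYP-D3(BJ)/def2-SVP, in electronic energy, moves the barrier, counted from the reactant at its lowest located minimum, by 0.2 kcal/mol, which counts as about the same.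

Where does the step lead? The path closes with a reaction energy of 0.1 kcal/mol in electronic energy between the minima at the two ends of the path at ωB97M-V/def2-TZVP//B3LYP-D3(BJ)/def2-SVP in the gas phase. You also get a reaction energy of 0.7 kcal/mol in electronic energy between the minima at the two ends of the path at B3LYP-D3(BJ)/def2-SVP in the gas phase. You can quote a reaction energy of 0.3 kcal/mol in electronic energy between the separate, relaxed molecules of the two sides at ωB97M-V/def2-TZVP//B3LYP-D3(BJ)/def2-SVP in the gas phase. The blind forecast of -3.0 kcal/mol for the reaction energy in electronic energy between the separate, relaxed molecules of the two sides at ωB97M-V/def2-TZVP//B3LYP-D3(BJ)/def2-SVP in the gas phase lies 3.3 kcal/mol under the calculated value.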